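`CS(=O)(=O)[N:4]=[N+:9]=[N-:6].CCC[C:8]#[C:2]C`

Both reactions start from the same azide, `CS(=O)(=O)N=[N+]=[N-]`, and in both it meets an alkyne with a methyl group on C2. The propyl member is drawn as `CS(=O)(=O)[N:4]=[N+:9]=[N-:6].CCC[C:8]#[C:2]C>>CCC[c:8]1[n:6][n:9][n:4](S(C)(=O)=O)[c:2]1C`, and the difluoromethyl member as `CS(=O)(=O)[N:4]=[N+:9]=[N-:6].C[C:2]#[C:8]C(F)F>>CS(=O)(=O)[n:4]1[n:9][n:6][c:8](C(F)F)[c:2]1C`. In each, N4-C2 forms and N6-C8 forms. In each drawn product, the three nitrogens of the azide and the two alkyne carbons make up a ring of five atoms.

One thing differs: the group on C8, propyl in one reaction and difluoromethyl in the other. That group stands directly on an atom that takes a new bond, and C2, the other carbon that takes a new bond, is next to C8. A careful reader needs three things before saying anything about this swap. How high is the barrier in each member? What differs at each transition state, around C8 and around C2? And does any such difference go with the barrier?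

The barrier comes first. What follows is electronic energy at ωB97M-V/def2-TZVP on geometries from B3LYP-D3(BJ)/def2-SVP in the gas phase, with each barrier counted from the complex of the two partners, wherever nothing else is named. Going from the difluoromethyl member to the propyl member raises the barrier in electronic energy above the complex of the two partners at ωB97M-V/def2-TZVP//B3LYP-D3(BJ)/def2-SVP in the gas phase by 1.3 kcal/mol, from 23.5 kcal/mol to 24.8 kcal/mol. How much does that picture hang on the level? The calculation also shows a barrier of 22.7 kcal/mol in electronic energy above the complex of the two partners at B3LYP-D3(BJ)/def2-SVP in the gas phase for the propyl member. Beside it stands a barrier of 19.9 kcal/mol in electronic energy above the complex of the two partners at B3LYP-D3(BJ)/def2-SVP in the gas phase for the difluoromethyl member.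

What has to be known next is how each transition state is built. By bond order is meant the Wiberg bond order in the IAO basis, by charge the IAO charge, at B3LYP-D3(BJ)/def2-SVP. In the calculation, the transition state is early in both members. Do the forming bonds N6-C8 and N4-C2 differ in how far they have come, or the nitrogens N4 and N6 in their charge? The two members are about the same in the mean share of their change in bond order that the two forming bonds have made, the charge on N4, the charge on N6 and the synchronicity, all at the transition state. And where does each step end? The reaction energy in electronic energy between the minima at the two ends of the path at ωB97M-V/def2-TZVP//B3LYP-D3(BJ)/def2-SVP in the gas phase for the propyl member, -59.6 kcal/mol, is higher than that for the difluoromethyl member, -63.1 kcal/mol.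

That leaves the two alkyne carbons. Take the carbon that bears the group: the charge on C8 at the transition state of the difluoromethyl member, -0.12 e, is more negative than that at the transition state of the propyl member, -0.06 e. Its neighbour has to be checked as well: the charge on C2 at the transition state of the propyl member, 0.01 e, is more negative than that at the transition state of the difluoromethyl member, 0.07 e.

Does the charge on C2 go along with the barrier in this pair?

In this pair the lower barrier in electronic energy above the complex of the two partners at ωB97M-V/def2-TZVP//B3LYP-D3(BJ)/def2-SVP in the gas phase goes with the more positive charge on C2 at the transition state.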